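In `COC(=O)[C:3]1=[C:7](Cl)[N:9](C)[C:1](=[O:2])[C:10]1=[O:6]>>COC(=O)[C:3](/[C:7](Cl)=[N:9]/C)=[C:10]=[O:6].[C-:1]#[O+:2]`, a methyl group sits on N9, a chlorine atom on C7, a methyl ester group on C3, and the carbonyl oxygens O2 and O6 on C1 and C10. The step drawn here, read from left to right, is a loss of carbon monoxide from a pyrrole-2,3-dione to an imidoylketene. The reactant is a five-membered ring, running C3, C7, N9, C1, C10 and back to C3, with a double bond between C3 and C7 and the two carbonyl carbons C1 and C10 directly bonded to each other. Two bonds break, N9-C1 and C1-C10, and both are bonds of C1. C1 and O2 leave as carbon monoxide, drawn with a triple bond between them and with a formal charge on each atom. What remains of the ring is an open chain. In it, N9-C7 rises to a double bond, C3-C7 drops to a single bond, and C10-C3 rises to a double bond. C3, C10 and O6 then form the cumulated unit of the ketene, and C7, with its chlorine, is the carbon of the imidoyl unit. The barriers told here are electronic energies, all at B3LYP-D3(BJ)/def2-SVP; a solvent model enters by single points alone, on the geometries optimised in the gas phase; the zero of every barrier is the reactant at its lowest located minimum. For this step the calculation gives a barrier of 41.3 kcal/mol in the gas phase and of 46.5 kcal/mol in a conductor-like polarizable continuum model of acetonitrile, a shift of +5.2 kcal/mol with the change of medium. Among the steps counted for the class, 245 in all, a median shift of +5.1 kcal/mol is found, and a span of +4.0 kcal/mol to +6.0 kcal/mol for eight of ten; this step, itself counted, lies within that span. As for a further step of this class, the barrier in the gas phase plus 5.1 kcal/mol serves as the estimate of the one in the conductor-like model of acetonitrile; the margin on that is 1.1 kcal/mol, the farthest that the span runs from its median; such a margin leaves the continuum model's own error aside. Taking this step as the case, 41.3 kcal/mol plus 5.1 kcal/mol is 46.4 kcal/mol; the barrier computed in the conductor-like model of acetonitrile is 46.5 kcal/mol, and that leaves 0.1 kcal/mol, inside the margin; the barrier in the gas phase, left as it is, lies 5.2 kcal/mol from the value computed in the conductor-like model of acetonitrile.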